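Study notes on one step: `c12nc(CSc3nc4nc(C)cc(Nc5cccc(c5)[C:5]#[CH:7])n4n3)[nH]c1cccc2.O(c1ccc([N:1]=[N+:3]=[N-:6])cc1)C>>c1cc2c(cc1)nc(CSc1nn3c(cc(C)nc3n1)Nc1cccc(-[c:5]3[n:6][n:3][n:1](-c4ccc(cc4)OC)[cH:7]3)c1)[nH]2`

The forecaster judged that neither partner was strongly activated. The forecaster was given the drawings, the changing bonds, the method and the questions, and no number.

The reaction is a cycloaddition of an azide to a terminal alkyne that gives the 1,4-triazole.

Reading the drawing: C5 and C7 are the alkyne carbons. C7 carries the hydrogen and C5 carries the aryl ring. N1 is the azide nitrogen on the anisyl ring, N3 is the central nitrogen and N6 is the terminal one. The new bonds are C7-N1 and C5-N6, and the product carries a five-membered triazole ring.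

Back to the barrier guess. The forecaster reasoned that the alkyne was not electron-poor because its aryl ring had only a mildly donating amino substituent at the meta position. It thought the methoxy group made the azide slightly richer. It judged that this gave no special polar assistance. The forecaster expected the main cost to be the bending of the linear azide and of the alkyne. It also expected the azide to lose contacts with the large heterocyclic substrate at the transition state. That loss should add to the barrier.

Now the two new bonds. The forecaster reasoned that the large driving force would keep both of them long at the saddle point. It expected only a mild difference between them. The forecaster reasoned that N1 could come close to C7 because C7 carried only hydrogen. It argued that C5-N6 would be the longer bond because the aryl ring on C5 conjugated with the alkyne and resisted bending.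

Conventions come next, for my own later reading. For these notes, numbers mean gas-phase electronic energy, counted from the complex of both partners. Both energies and geometries rest on a neural network potential named OrbMol v2. The potential was trained to match ωB97M-V with def2-TZVPD. A small network trained on related steps at the potential's target DFT level corrected geometries and energies alike.

The cycloaddition faces an activation barrier of 30.3 kcal/mol. The blind guess of 23.0 kcal/mol for the barrier ended up 7.3 kcal/mol too low. Just one starting arrangement and conformer of the partners was followed.

For the overall step the computation finds a -60.1 kcal/mol reaction energy from one end of the path to the other. On the product side the new ring shows C7-N1 of length 1.35 Å at the path's end and C5-N6 measuring 1.36 Å at the path's product end.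

Turning to the saddle point, one note on terms: GFN2-xTB provided charges and Wiberg bond orders. The two new bonds show a C7-N1 bond order of 0.29 at the saddle and a C5-N6 bond order of 0.27. The bonds inside the two partners come in with a C7-C5 bond order of 2.50, an N1-N3 bond order of 1.43 and an N3-N6 bond order of 2.08.

Then the distances, one bond at a time. The computed structure has C7-N1 of length 2.07 Å at the transition state. The guess of 2.09 Å for C7-N1 came out 0.02 Å too long.

On the other new bond, the computation yields a C5-N6 separation of 2.18 Å at the saddle. The guess of 2.19 Å for C5-N6 came out 0.01 Å too long.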